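A: Take the rings first, and how they join. Molecule A, `C[O:1][c:2]1ccc[cH:6][c:3]1-[c:4]1[c:7](Cl)cc(NC(=O)c2ccsc2C(=O)O)c[cH:8]1`, has a benzene ring with a methoxy group bonded directly through C3-C4 to a second benzene ring with a chlorine. An amide on that second ring leads to a thiophene, and the thiophene holds a carboxylic acid beside the amide carbonyl.

B: Molecule B, `CC(C)C[C@H](NC(=O)c1n[n:19](-[c:15]2c3ccc(Cl)cc3nc[cH:17]2)[c:16](-[c:13]2[cH:9]ccc[c:18]2[O:14]C)[cH:12]1)C(=O)O`, joins a methoxy-bearing benzene ring to a pyrazole through C13-C16. The pyrazole also holds a chlorinated quinoline, attached through C15, and an amide ties the pyrazole to a leucine unit.

A: The source of both geometries and energies is OrbMol v2 (a neural network potential).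

B: Both axes start from a methoxy-bearing benzene ring. The partner at the other end of the axis is a benzene ring in molecule A and a pyrazole in molecule B, and that partner is where the drawings part.

A: The step, each time, is a turn about the bond between two aromatic rings, through the flat form.

B: Begin with molecule A. Around C3-C4 of molecule A, C2 bears a methoxy group, C6 bears a hydrogen, C7 bears a chlorine and C8 bears a hydrogen.

A: At the transition state C2 of molecule A faces C8 and C6 faces C7. Where C2 of molecule A passes C8, the nearest approach is O1···H8 at 1.91 Å.

B: The angle between the two ring planes of molecule A is about 70° in the form it leaves, 0° at the transition state and about 65° in the form it reaches.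

A: The potential imitates ωB97M-V in def2-TZVPD.

B: Now molecule B, with its pyrazole partner. Of the four atoms beside the axis of molecule B, C9 bears a hydrogen, C18 bears a methoxy group, C12 bears a hydrogen and N19 bears an aryl ring.

A: At the transition state C18 of molecule B faces C12 and C9 faces N19. At the transition state, where C18 of molecule B meets C12, O14···H12 is down to 2.19 Å. Where C9 of molecule B passes N19, the nearest approach is H9···C15 at 2.26 Å.

B: At the saddle point the twist of one ring against the other of molecule B comes to 4°; it is about 55° in the form it leaves and about 55° in the form it reaches. N19-C15 of molecule B turns as well on the way. C13-C16 of molecule B moves from 1.47 Å through 1.48 Å at the saddle point to 1.47 Å.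

A: Barriers start from the starting minimum, in gas-phase electronic energy.

B: The turn meets a 13.6 kcal/mol barrier for molecule A and a barrier of 5.8 kcal/mol for molecule B.

A: A single starting conformer stands behind each barrier.

B: The end of molecule A lies at 0.0 kcal/mol against the start, which counts as level. The second minimum of molecule B sits 1.0 kcal/mol above the first, which leaves a return barrier of molecule B of 4.8 kcal/mol.

A: Each molecule has a single located saddle point here, and others may exist.

B: Which barrier is higher, then?

A: The barrier of molecule A is 7.8 kcal/mol higher than that of molecule B.

B: Look again at both drawings: molecule A carries a thiophene acid at its far end, and molecule B carries a quinoline and a leucine unit.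

A: These molecules differ in more than the groups beside the axis.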